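`C/[N:5]=[C:3](\C)[O:8][C:7](=O)c1ccc([N+](=O)[O-])cc1>>C[N:5]([C:3](C)=[O:8])[C:7](=O)c1ccc([N+](=O)[O-])cc1`

`COc1ccc([C:7](=O)[O:8]/[C:3](C)=[N:5]/C)cc1>>COc1ccc([C:7](=O)[N:5](C)[C:3](C)=[O:8])cc1`

Read from left to right, both reactions drawn here are of one class: each is a Mumm rearrangement.

The reacting core stays the same in both reactions. In the 4-nitrophenyl member and the 4-methoxyphenyl member alike, C3 carries a methyl group, a double bond to N5 and a single bond to O8. N5 carries a methyl group of its own. O8 bridges C3 and C7, and C7 is a carbonyl carbon with a benzene ring attached. Each starting molecule is an open chain, with N5 bonded to C3 and with no bond to C7 yet.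

In both reactions N5-C7 forms and O8-C7 breaks, which hands the acyl group on C7 from oxygen to nitrogen. C3-O8 rises to a double bond and C3-N5 drops to a single bond. C7 keeps its own carbonyl oxygen.

The one change between the members is the group on C7, which sits right on an atom where a bond forms and a bond breaks. It is a 4-nitrophenyl group in the 4-nitrophenyl member and a 4-methoxyphenyl group in the 4-methoxyphenyl member. Within that group, the nitro or methoxy unit stands on the ring carbon opposite the one bonded to C7.

Each product is an imide: N5 carries its methyl group, an acetyl group made up of C3 and O8, and the aroyl group built on C7.

Each structure is optimised at B3LYP-D3(BJ)/def2-SVP, and the harmonic frequencies are computed on it at the same level; the level and the medium stay the same throughout: B3LYP-D3(BJ)/def2-SVP, in the gas phase; a gap is called only where it is larger than 1.0 kcal/mol; the zero of both barriers is the reactant at its lowest located minimum; the free energies are for 298.15 K, each molecule taken as an ideal gas at 1 atm.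

The barriers in electronic energy are 20.3 kcal/mol for the 4-nitrophenyl member and 21.9 kcal/mol for the 4-methoxyphenyl member; the gap is 1.6 kcal/mol, and the lower barrier is the 4-nitrophenyl member's.

In free energy the barrier is 19.4 kcal/mol for the 4-nitrophenyl member and 20.6 kcal/mol for the 4-methoxyphenyl member; the gap is 1.2 kcal/mol, and the lower barrier is the 4-nitrophenyl member's.

From electronic energy to free energy the 4-nitrophenyl member's barrier moves by -0.9 kcal/mol and the 4-methoxyphenyl member's by -1.3 kcal/mol; taken as the 4-methoxyphenyl member's barrier less the 4-nitrophenyl member's, the gap is +1.6 kcal/mol in electronic energy and +1.2 kcal/mol in free energy, a move of 0.4 kcal/mol.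

Over 136 counted pairs, made of 109 reactions of this class, a barrier's move has a median size of 0.2 kcal/mol, a gap's move one of 0.3 kcal/mol, and eight of ten gaps move by no more than 0.6 kcal/mol; among the 70 pairs with a called gap in electronic energy the order is the same in free energy for 66, the other way round for none and too close to call for 4; this pair is one of those counted.

Where a further pair of the class comes in, carry the gap over from electronic energy to free energy unchanged and allow 0.6 kcal/mol, which covers eight cases of ten; a barrier's own median move, 0.2 kcal/mol, does not exceed a gap's 0.3 kcal/mol; how true the harmonic treatment is lies outside these numbers.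

This pair's own move of the gap, 0.4 kcal/mol, lies within the 0.6 kcal/mol that covers eight cases of ten; the pair's order holds: the 4-nitrophenyl member has the lower barrier in electronic energy and in free energy.

How often such an estimate holds was counted on some computed cases of the class; for further cases it may hold less often.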